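`Br/[CH:4]=[CH:8]/[CH:9]=[CH2:3].C1CC1[CH:6]=[O:5]>>Br[C@@H:4]1[CH:8]=[CH:9][CH2:3][C@@H:6](C2CC2)[O:5]1`

`[CH2:3]=[CH:9][CH:8]=[CH2:4].C1CC1[CH:6]=[O:5]>>C1CC1[C@H:6]1[CH2:3][CH:9]=[CH:8][CH2:4][O:5]1`

The two reactions shown share their class: either one, taken from left to right as drawn, is a hetero-Diels-Alder reaction of a diene with a heterodienophile.

Both the bromo member and the hydrogen member start from the same aldehyde, which has a cyclopropyl group on its carbonyl carbon C6 and O5 as its carbonyl oxygen. In each, the left-hand side holds this aldehyde and a separate diene, a four-carbon chain running C3, C9, C8, C4. The right-hand side of each is one molecule with a six-membered ring of O5, C4, C8, C9, C3 and C6. Two bonds form: C3-C6 and C4-O5. The double bonds C3-C9, C8-C4 and C6-O5 each drop to a single bond, and C9-C8 rises to a double bond. The one group changed is the group on C4, an atom whose bonds change. In the bromo member, a bromine atom stands on C4 at the end of the diene on the left-hand side; on the right-hand side it stands on the same atom, now a ring carbon bonded to O5. In the hydrogen member, that place carries a hydrogen: C4 is a methylene end of the diene on the left-hand side and a ring methylene next to O5 on the right-hand side.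

A reaction energy is, for both members, the difference between the separate, relaxed molecules of the two sides, left-hand side subtracted from right-hand side; a difference of 1.0 kcal/mol or less is too close to call; above that, the lower reaction energy is the more negative or less positive one; the structures of reactants and products were optimised once, at B3LYP-D3(BJ)/def2-SVP, and both levels use them; what is compared throughout is the electronic reaction energy in the gas phase.

At B3LYP-D3(BJ)/def2-SVP the reaction energy of the bromo member is -30.8 kcal/mol and that of the hydrogen member -22.6 kcal/mol; the bromo member's reaction energy is the lower of the two, by 8.2 kcal/mol.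

At B3LYP-D3(BJ)/def2-TZVP, -23.9 kcal/mol is computed as the reaction energy of the bromo member, -16.4 kcal/mol as that of the hydrogen member: the bromo member is lower in reaction energy by 7.5 kcal/mol.

The difference, the hydrogen member's reaction energy less the bromo member's, is itself a reaction energy: that of a formal exchange, the hydrogen member's reaction run forwards and the bromo member's run backwards.

As the level changes, the bromo member's reaction energy shifts by +6.9 kcal/mol, the hydrogen member's by +6.2 kcal/mol; the difference reads +8.2 kcal/mol at B3LYP-D3(BJ)/def2-SVP and +7.5 kcal/mol at B3LYP-D3(BJ)/def2-TZVP and so changes by 0.7 kcal/mol.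

In this class, where 527 pairs of 530 reactions are counted, the median sizes are 6.7 kcal/mol for the shift of a reaction energy and 0.4 kcal/mol for the change of a difference; in eight pairs out of ten the change stays at 1.0 kcal/mol or less; a lower member can be named at B3LYP-D3(BJ)/def2-SVP in 381 pairs: at B3LYP-D3(BJ)/def2-TZVP the same member is lower in 360, the other in 2, and the call is too close in 19; this pair was itself counted.

If the pair is a new one of this class, estimate the difference at B3LYP-D3(BJ)/def2-TZVP by the one at B3LYP-D3(BJ)/def2-SVP; eight times out of ten the two lie within 1.0 kcal/mol; of the 381 ranked pairs the ranking survives in 360; the 0.4 kcal/mol of a difference compares with 6.7 kcal/mol for a reaction energy on its own: at least double; what is measured is the change of level, not the error of either level.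

The rule, applied to this pair, misses by 0.7 kcal/mol, within the 1.0 kcal/mol allowed; at B3LYP-D3(BJ)/def2-SVP as at B3LYP-D3(BJ)/def2-TZVP, the lower reaction energy belongs to the bromo member.

How often such an estimate holds was counted on some computed cases of the class; for further cases it may hold less often.

On the same geometries the more reliable ωB97M-V/def2-TZVP gives reaction energies of -30.3 kcal/mol for the bromo member and -24.1 kcal/mol for the hydrogen member.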